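Look at which groups sit on the reacting atoms of this step: `CN(C)C(=O)[N-:5]/[N+:7](C)=[N:6]/C.FC(F)(F)[C:9]#[CH:3]>>CN(C)C(=O)[N:5]1[N:7](C)[N:6](C)[C:9](C(F)(F)F)=[CH:3]1`. The step drawn here, read from left to right, is a 1,3-dipolar cycloaddition of an azimine to an alkyne. What do you find on the left? The azimine is an open chain of three nitrogens, N5, N7 and N6. N5, at one end, carries a formal negative charge and a carbonyl group that bears a dimethylamino group. N7, in the middle, carries a formal positive charge and a methyl group. N6, at the other end, carries a methyl group of its own and is drawn double to N7. And the alkyne? Its two carbons differ: C9 bears the trifluoromethyl group, and C3 bears a hydrogen. What is new on the right? Two bonds form, N6-C9 and N5-C3. Which end meets which? The methyl-bearing N6 binds the carbon with the trifluoromethyl group, and the carbonyl-bearing N5 binds the carbon with the hydrogen. The product is a five-membered ring of three nitrogens and two carbons, with no formal charge on any atom. What is gone? No pair of atoms loses its bond outright. N6-N7 drops to a single bond, and C9-C3, triple on the left, is drawn double on the right. The class is one in which two molecules become one; energies, geometries and harmonic frequencies alike come from B3LYP-D3(BJ)/def2-SVP, gas phase; each reaction energy is the difference between the separate, relaxed molecules of the two sides: what the product side has, less what the reactant side has; free energies are for ideal gases at 298.15 K, each species at 1 atm. This step has an electronic reaction energy of -64.8 kcal/mol; in free energy it stands at -47.2 kcal/mol: a correction of +17.6 kcal/mol. +14.5 kcal/mol is the entropy term by itself: two freely moving molecules have become one, which trades translation and rotation for vibration; the remaining +3.1 kcal/mol of the correction comes from zero-point energy and thermal enthalpy. Leaving the class aside and counting all 22,021 computed steps in which two molecules become one, none larger than 28 non-hydrogen atoms, the median correction is +18.1 kcal/mol, four in five from +16.1 kcal/mol to +19.7 kcal/mol; where no class is known, add 18.1 kcal/mol to the electronic reaction energy and keep a margin of 2.0 kcal/mol. That margin comes from the classes counted, most of them cycloadditions, and does not hold for every class: many steps that join two molecules add only about 15 kcal/mol. In this class by itself 413 steps are counted: a median correction of +17.3 kcal/mol, with four in five from +15.5 kcal/mol to +18.9 kcal/mol; this step's own correction lies inside that range. The class's rule gives a further step's reaction energy in free energy as its electronic reaction energy plus 17.3 kcal/mol, give or take 1.8 kcal/mol (how far that range reaches from its median); the margins told here describe the correction's spread, not the reaction energy's accuracy. For this step the count of molecules alone leads to -46.7 kcal/mol, the calculation to -47.2 kcal/mol: a gap of 0.5 kcal/mol, inside the count's margin of 2.0 kcal/mol. With the class's median instead, -64.8 kcal/mol plus 17.3 kcal/mol makes -47.5 kcal/mol, 0.3 kcal/mol away from the computed -47.2 kcal/mol, inside the class's margin of 1.8 kcal/mol; on this step the class's rule is the closer of the two.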